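The drawn structures come first, two partners on the left and one product on the right: `O=C(C1=C(NC(=O)N[C@@H]1c1cccc(c1)O)[C:5]#[CH:8])OCC1CCCCC1.c1cc(F)ccc1C[N:9]=[N+:7]=[N-:4]>>C1(C(=O)OCC2CCCCC2)[C@H](NC(NC=1[c:5]1[n:9](Cc2ccc(F)cc2)[n:7][n:4][cH:8]1)=O)c1cccc(c1)O`. The reaction is a cycloaddition of an azide to a terminal alkyne that gives the 1,5-triazole. On the left, the substrate is a six-membered ring with two ring nitrogens and a ring carbonyl. The ring also bears a hydroxyphenyl group, an ester group and the alkyne, whose inner carbon C5 is bonded to the ring and whose outer carbon C8 carries hydrogen. In the fluorobenzyl azide, the three nitrogens run N9, N7, N4, and N9 carries the benzyl carbon. Two bonds form, C8-N4 and C5-N9. On the product side, the triazole ring has the fluorobenzyl group on N9 and the six-membered ring on C5.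

The forecaster was given the drawings, the changing bonds, the method and what was asked, and no number. It reasoned that the barrier would come mainly from bending both partners. The azide would give up its linearity, and the alkyne carbons would begin to bend towards trigonal geometry. The forecaster expected conjugation with the ring alkene and its ester group to activate the alkyne modestly. It thought the ring nitrogen would partly offset that activation by donating into the same system. It also expected a penalty from the approach of the benzyl-bearing nitrogen to the substituted carbon. From these terms the forecaster inferred a value for the barrier. For the two forming bonds, it expected C8-N4 to advance further because C8 carries only hydrogen and N4 is the unencumbered end of the azide. It expected C5-N9 to be the longer bond because of pressure between the benzyl group and the ring and because conjugation would make C5 reluctant to rehybridise. The forecaster concluded with a value for each length.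

Behind geometries and energies stands the neural network potential OrbMol v2. The potential stands in for ωB97M-V/def2-TZVPD. A small network trained on similar steps at the potential's target DFT level corrected both geometries and energies. The zero is the partners' complex, with gas-phase electronic energy. Overall, the step comes with a reaction energy of -67.3 kcal/mol between the minima at either end. In the forward direction it faces a 23.0 kcal/mol barrier. The blind guess of 23.0 kcal/mol for the barrier is exactly the calculated value. Just one starting conformer and arrangement of the partners was followed.

What does the geometry of the saddle point look like? The charges and the Wiberg bond orders are those of GFN2-xTB. The two new bonds show C8-N4 with a bond order of 0.31 in the transition state and C5-N9 with a bond order of 0.21. In the drawn reactants, C8-C5 is a triple bond, and N9-N7 and N7-N4 are the two double bonds of the azide. On the alkyne the calculation returns C8-C5 with a bond order of 2.52 in the transition state. The azide shows N9-N7 with a bond order of 1.49 and N7-N4 with a bond order of 2.05.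

The distances remain. The triazole ring of the product has C8-N4 measuring 1.35 Å in the path's last minimum and C5-N9 at 1.36 Å at the product end. Between the outer atoms of the two partners, the calculation yields a C8-N4 length of 2.07 Å in the transition state. The forecast of 2.05 Å for C8-N4 is 0.02 Å shorter than the calculated value. The other forming bond comes out as C5-N9 at 2.21 Å at the transition state. The forecast of 2.20 Å for C5-N9 is 0.01 Å shorter than the calculated value.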